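I start from the drawing: `O=C[C:7](C=O)=[S+:9][O-:2].CS[CH:3]=[CH2:5]>>CS[C@@H:3]1[C:7](C=O)(C=O)[S:9][O:2][CH2:5]1`. Partner A is `O=C[C:7](C=O)=[S+:9][O-:2]`, which bears O2, C7 and S9, and partner B is `[CH2:5]=[CH:3]SC`, which bears C3 and C5. Now the frontier orbitals. For the first molecule I write down the HOMO of partner A at -7.6 eV at B3LYP-D3(BJ)/def2-SVP and the LUMO of partner A at -4.4 eV at B3LYP-D3(BJ)/def2-SVP. For the second I write down the HOMO of partner B at -5.8 eV at B3LYP-D3(BJ)/def2-SVP and the LUMO of partner B at 0.1 eV at B3LYP-D3(BJ)/def2-SVP. Which filled orbital faces which empty one across the narrower gap? The gap from the HOMO of partner B to the LUMO of partner A at B3LYP-D3(BJ)/def2-SVP, 1.4 eV, is smaller than the gap from the HOMO of partner A to the LUMO of partner B at B3LYP-D3(BJ)/def2-SVP, 7.7 eV.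

Next, the structures. The step drawn here, read from left to right, is a 1,3-dipolar cycloaddition of a sulfine (a thiocarbonyl oxide) to an alkene. C7 bears two formyl groups and a double bond to S9. S9 carries the formal plus charge and O2 the formal minus charge. C3 bears the methylthio group, and C5 is the methylene end of the alkene. Two bonds form: C7-C3 and O2-C5. A ring closes through C3, C7, S9, O2 and C5. C3-C5 drops to a single bond, and so does C7-S9.

That leaves me three questions. How far has each new bond come at the saddle point? Which partner gives up charge? How high is the climb?

I take the bonds now. The bond orders are of Wiberg's kind, in the IAO basis and the charges are IAO charges, at B3LYP-D3(BJ)/def2-SVP. The exo saddle point has C7-C3 at 2.79 Å and O2-C5 at 1.88 Å at the transition state. I set these beside the finished ring, with C7-C3 measuring 1.56 Å at the product end of the path and O2-C5 measuring 1.42 Å. In bond order, C7-C3 has covered 15% of the way to its product bond order at the transition state, and O2-C5 has covered 49% of the way to its product bond order. Along the path C7-C3 lags behind O2-C5. I also note a synchronicity of 0.47 at the transition state. Where on the path does this point lie? This is an early transition state, and the path has a single stage.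

Now the electrons. Partner B has given up 0.37 e of charge at the transition state, and partner A has taken up 0.37 e of charge at the transition state.

Energies are all that remain, and I fix their convention here: unless something else is named, barriers are counted from the complex of the two partners and given in free energy (harmonic, 1 M), in the gas phase, at ωB97M-V/def2-TZVP//B3LYP-D3(BJ)/def2-SVP. For the climb, the calculation gives a barrier of 29.8 kcal/mol at ωB97M-V/def2-TZVP//B3LYP-D3(BJ)/def2-SVP in the gas phase, in free energy (harmonic, 1 M), above the complex of the two partners. Where does the step end? The ring closes with a -19.9 kcal/mol reaction energy at ωB97M-V/def2-TZVP//B3LYP-D3(BJ)/def2-SVP in the gas phase, in free energy (harmonic, 1 M), between the minima at the two ends of the path.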